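What can be trusted before any number? Only the drawing: `C[N:3]=[N+:1]=[N-:8].C[C:2](C)=[CH:7]C1CCC1>>C[N:3]1[N:1]=[N:8][C@H:7](C2CCC2)[C:2]1(C)C`. C2 carries two methyl groups. C7 carries a hydrogen and a cyclobutyl ring. The second member keeps the azide `C[N:3]=[N+:1]=[N-:8]` and swaps that ring for a dimethoxymethyl group, giving the alkene `COC([CH:7]=[C:2](C)C)OC`. The varied group sits directly on C7, an atom that gains a bond. N3-C2 and N8-C7 are the two new bonds, and a ring of five atoms closes.

What should such a swap do? The forecaster reasoned that the cyclobutyl group would release electrons mildly and lift the filled orbital of the alkene, and it thought that this would help the reaction with the azide. It reasoned that the dimethoxymethyl group would pull density from C7 and weaken that same orbital interaction. The forecaster expected the cyclobutyl member to have the lower barrier. It assumed that the group's withdrawing and stabilizing effects would partly offset, and it guessed a gap accordingly.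

The level is ωB97M-V/def2-TZVP//B3LYP-D3(BJ)/def2-SVP in the gas phase, the energies are given in electronic energy and a barrier is counted from the separated molecules, unless something else is named. On the order of the two members, the blind forecast that the cyclobutyl member would have the lower barrier does not hold: the barrier in electronic energy above the separated molecules at ωB97M-V/def2-TZVP//B3LYP-D3(BJ)/def2-SVP in the gas phase for the dimethoxymethyl member, 18.9 kcal/mol, is lower than that for the cyclobutyl member, 20.4 kcal/mol. The blind forecast of 1.2 kcal/mol for the gap by which the cyclobutyl member would lie below the other, both barriers taken in electronic energy above the separated molecules at ωB97M-V/def2-TZVP//B3LYP-D3(BJ)/def2-SVP in the gas phase, came out 2.7 kcal/mol too large. What, then, separates the two barriers? The barrier in electronic energy above the separated molecules at ωB97M-V/def2-TZVP//B3LYP-D3(BJ)/def2-SVP in the gas phase of the cyclobutyl member lies 1.5 kcal/mol above that of the dimethoxymethyl member.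

Is anything to be seen at the transition state? The varied group stands on C7. The bond to ask about next is N8-C7, and N3-C2 has to be read beside it. In the optimised structures, N8-C7 at the transition state of the cyclobutyl member, 2.14 Å, is shorter than N3-C2, 2.21 Å. N8-C7 at the transition state of the dimethoxymethyl member, 2.13 Å, is shorter than N3-C2, 2.19 Å.

Distances are one measure, and a second is needed. Bond orders are Wiberg bond orders in the IAO basis, at B3LYP-D3(BJ)/def2-SVP. With that measure in hand, what of the progress of each bond? The two members are about the same in the N3-C2 distance, the N8-C7 distance, the share of its change in bond order that N3-C2 has made and the share of its change in bond order that N8-C7 has made, all at the transition state. Where on the path does each saddle point stand? The transition state is early in both members.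

Where does the step end? Both products hold the closed ring, with N8-C7 and N3-C2 in place. The reaction energy in electronic energy between the separate, relaxed molecules of the two sides at ωB97M-V/def2-TZVP//B3LYP-D3(BJ)/def2-SVP in the gas phase for the dimethoxymethyl member, -35.0 kcal/mol, is lower than that for the cyclobutyl member, -33.5 kcal/mol. And how does the pair look at the geometry's own level? The barrier in electronic energy above the separated molecules at B3LYP-D3(BJ)/def2-SVP in the gas phase for the dimethoxymethyl member, 12.8 kcal/mol, is lower than that for the cyclobutyl member, 14.1 kcal/mol.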